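`N#CC[N:7]=[N+:6]=[N-:3].CC(=O)OC[C:8]#[C:1]C`

On the azide, N7 carries a methylene group that bears the cyano group. On the alkyne, C1 carries a methyl group, and C8 carries a methylene group tied to the oxygen of the ester group. The drawn reaction is `N#CC[N:7]=[N+:6]=[N-:3].CC(=O)OC[C:8]#[C:1]C>>CC(=O)OC[c:8]1[n:7](CC#N)[n:6][n:3][c:1]1C`. The step drawn here, read from left to right, is a 1,3-dipolar cycloaddition of an azide to an alkyne. Two bonds form, N7-C8 and N3-C1. The product holds a five-membered ring of three nitrogens and two carbons.

The forecaster reasoned that the cyano group should lower the azide's frontier orbitals only somewhat because one methylene should insulate it. It thought that neither alkyne substituent would conjugate with the triple bond, which would leave a poor partner. Bending those two substituents away should cost energy and should raise the barrier. The forecaster concluded that the pair should sit toward the upper part of the range for its class. The forecaster reasoned that exchanging the triple bond and the azide pi system for two new sigma bonds would release a great deal of energy, and it thought that an internal alkyne would give a product somewhat less stabilized than a terminal one would.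

For the numbers that follow, here the level is ωB97M-V/def2-TZVP//B3LYP-D3(BJ)/def2-SVP in the gas phase, energies are told in electronic energy and a barrier is measured from the separated molecules, save where something else is named. The calculation places the saddle point at a 16.1 kcal/mol barrier at ωB97M-V/def2-TZVP//B3LYP-D3(BJ)/def2-SVP in the gas phase, in electronic energy, above the separated molecules. The blind forecast of 27.0 kcal/mol for the barrier in electronic energy above the separated molecules at ωB97M-V/def2-TZVP//B3LYP-D3(BJ)/def2-SVP in the gas phase was 10.9 kcal/mol too high.

That figure is one of several for the same saddle point, and the kind of energy comes next. Going from electronic energy to electronic energy with zero-point energy at B3LYP-D3(BJ)/def2-SVP in the gas phase raises the barrier, counted from the separated molecules, by 1.3 kcal/mol. Going from electronic energy to enthalpy at B3LYP-D3(BJ)/def2-SVP in the gas phase moves the barrier, counted from the separated molecules, by 0.5 kcal/mol: the two values count as about the same. In free energy the saddle point stands at a 32.3 kcal/mol barrier at ωB97M-V/def2-TZVP//B3LYP-D3(BJ)/def2-SVP in the gas phase, in free energy (harmonic, 1 atm), above the separated molecules. A different handling of the low modes gives a 31.9 kcal/mol barrier at ωB97M-V/def2-TZVP//B3LYP-D3(BJ)/def2-SVP in the gas phase, in free energy (low modes after Grimme, 1 atm), above the separated molecules. For dissolved molecules the standard state of a free energy is the reference of unit molarity, the concentration at which every species is counted. On that reference the same handling gives a 30.0 kcal/mol barrier at ωB97M-V/def2-TZVP//B3LYP-D3(BJ)/def2-SVP in the gas phase, in free energy (low modes after Grimme, 1 M), above the separated molecules.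

The count may also begin at the complex of the two partners, the minimum at the reactant end of the path. From that minimum the climb comes out as a 25.0 kcal/mol barrier at ωB97M-V/def2-TZVP//B3LYP-D3(BJ)/def2-SVP in the gas phase, in electronic energy, above the complex of the two partners. The distance between the two zeros has a figure of its own. Counted from the complex of the two partners the barrier in electronic energy at B3LYP-D3(BJ)/def2-SVP in the gas phase is 12.7 kcal/mol higher than counted from the separated molecules. The depth of the complex is no sharp number here: in a double-zeta basis close partners borrow each other's basis functions, and that lowers both the complex and the transition state by a few kcal/mol against the separated molecules.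

The step leads to the ring. The path ends with a -67.7 kcal/mol reaction energy at ωB97M-V/def2-TZVP//B3LYP-D3(BJ)/def2-SVP in the gas phase, in electronic energy, between the minima at the two ends of the path. The separated species show a -77.3 kcal/mol reaction energy at ωB97M-V/def2-TZVP//B3LYP-D3(BJ)/def2-SVP in the gas phase, in electronic energy, between the separate, relaxed molecules of the two sides. The blind forecast of -58.0 kcal/mol for the reaction energy in electronic energy between the separate, relaxed molecules of the two sides at ωB97M-V/def2-TZVP//B3LYP-D3(BJ)/def2-SVP in the gas phase was 19.3 kcal/mol too high.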